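How does the barrier of this ring closure change when the ethyl group on the alkyne gives way to a hydroxymethyl group?

Start with the drawing of the ethyl member, `C[C:4](C)=[N+:8]=[N-:3].CC[C:6]#[C:2]C>>CC[C:6]1=[C:2](C)[N:3]=[N:8][C:4]1(C)C`. The diazo compound `C[C:4](C)=[N+:8]=[N-:3]` carries two methyl groups on its carbon C4, N8 is its middle nitrogen and N3 its terminal one. The alkyne `C[C:2]#[C:6]CC` carries a methyl group on C2 and the ethyl group on C6. Two bonds form, C4-C6 and N3-C2, and a ring of five atoms closes in `CC[C:6]1=[C:2](C)[N:3]=[N:8][C:4]1(C)C`. The second member uses the alkyne `C[C:2]#[C:6]CO`, with a hydroxymethyl group on C6 in place of the ethyl group. The one change therefore stands directly on an atom that gains a bond, and everything else in the two drawings is the same.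

What can be guessed from the structures alone? The forecaster reasoned that the two methyl groups on C4 would make that carbon electron-rich. The forecaster argued that such a dipole should react best with an electron-poor triple bond. An ethyl group on C6 should make the alkyne a marginally poorer partner. The oxygen of the hydroxymethyl group should instead pull density away from C6, and that should bring the transition state down. The forecaster pictured the hydroxyl hydrogen leaning toward N8 in the transition state, and it thought that such a contact would help a bit. The forecaster judged the two groups nearly alike in size, so size should not separate them. The forecaster concluded that the hydroxymethyl member would have the lower barrier, and it guessed a size for the gap.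

Unless something else is named, an energy here is an electronic energy at ωB97M-V/def2-TZVP on geometries from B3LYP-D3(BJ)/def2-SVP in the gas phase and a barrier is counted from the separated molecules. The blind forecast that the hydroxymethyl member would have the lower barrier holds: the barrier in electronic energy above the separated molecules at ωB97M-V/def2-TZVP//B3LYP-D3(BJ)/def2-SVP in the gas phase for the ethyl member, 15.4 kcal/mol, is higher than that for the hydroxymethyl member, 13.6 kcal/mol. As to the size of the gap, the blind forecast of 1.5 kcal/mol for the gap by which the hydroxymethyl member would lie below the other, both barriers taken in electronic energy above the separated molecules at ωB97M-V/def2-TZVP//B3LYP-D3(BJ)/def2-SVP in the gas phase, came out 0.3 kcal/mol too small, which counts as a hit. The barrier in electronic energy above the separated molecules at ωB97M-V/def2-TZVP//B3LYP-D3(BJ)/def2-SVP in the gas phase of the hydroxymethyl member lies 1.8 kcal/mol below that of the ethyl member.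

Now to the transition states. The bond orders are of Wiberg's kind, in the IAO basis, at B3LYP-D3(BJ)/def2-SVP. The group stands on C6, an end of the new bond C4-C6, and the other new bond is N3-C2. How far has each come in each member? The two members are about the same in the mean share of their change in bond order that the two forming bonds have made, the share of its change in bond order that C4-C6 has made, the share of its change in bond order that N3-C2 has made and the synchronicity, all at the transition state. As for the place on the path, the transition state is early in both members.

Where does the step end? With the two rings formed, the reaction energy in electronic energy between the separate, relaxed molecules of the two sides at ωB97M-V/def2-TZVP//B3LYP-D3(BJ)/def2-SVP in the gas phase for the hydroxymethyl member, -60.6 kcal/mol, is lower than that for the ethyl member, -59.0 kcal/mol. Finally, taken from the geometry calculation itself, the barrier in electronic energy above the separated molecules at B3LYP-D3(BJ)/def2-SVP in the gas phase for the ethyl member, 12.6 kcal/mol, is higher than that for the hydroxymethyl member, 10.8 kcal/mol.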